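One starting ether, one product ketone, the same bonds changing: what separates the boat path from the chair path?

Start with the drawing. In `C[Si](C)(C)C[C:8]([O:4][CH2:9][CH:2]=[CH2:3])=[CH2:1]`, C8 carries three things: the methylene end C1 through a double bond, O4 through a single bond, and a silylmethyl group with three methyls on silicon. O4 leads on to C9, C9 to C2, and C2 is double-bonded to the terminal C3. Read along the chain, that gives C1, C8, O4, C9, C2, C3, with the silylmethyl group hanging outside it. Now the product, `[CH2:9]=[CH:2][CH2:3][CH2:1][C:8](=[O:4])C[Si](C)(C)C`. C8 is a ketone carbon and keeps the silylmethyl group. C1 is a methylene bonded to C3, and the chain ends with C2 double-bonded to C9. The allyl unit has turned end for end: it was tied to O4 through C9 and is now tied to C1 through C3.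

The whole change is `C[Si](C)(C)C[C:8]([O:4][CH2:9][CH:2]=[CH2:3])=[CH2:1]>>C[Si](C)(C)C[C:8](=[O:4])[CH2:1][CH2:3][CH:2]=[CH2:9]`. C1-C3 forms and O4-C9 breaks. In the same step, C8-O4 rises to a double bond and C9-C2 rises to a double bond, while C1-C8 drops to a single bond and C2-C3 drops to a single bond. At the transition state, the reacting atoms form a ring of six atoms. Both paths make and break exactly these bonds, and the fork lies in the name of that ring's shape: boat on one path, chair on the other.

What stays open, then? How far has O4-C9 come at each transition state? Within each one, does the breaking bond or the forming bond run further along? How high is each barrier from the common reactant? Does the shape touch the energy of the overall reaction?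

A note for later me before any bond talk: by bond order is meant the Wiberg bond order in the IAO basis, by charge the IAO charge, at B3LYP-D3(BJ)/def2-SVP.

Take the boat path. In the calculation, O4-C9 stands at 55% of its change in bond order at the boat transition state.

Now the chair path, same bond. Here, O4-C9 stands at 50% of its change in bond order at the chair transition state.

On to energies. The level is ωB97M-V/def2-TZVP//B3LYP-D3(BJ)/def2-SVP in the gas phase and the energies are given in electronic energy, unless something else is named; a barrier is counted from the reactant at its lowest located minimum.

How high do the two saddle points stand? Going from the boat path to the chair path lowers the barrier in electronic energy above the reactant at its lowest located minimum at ωB97M-V/def2-TZVP//B3LYP-D3(BJ)/def2-SVP in the gas phase by 4.1 kcal/mol, from 36.1 kcal/mol to 32.0 kcal/mol.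

Verdict on the fork: the chair path is favoured over the boat path, of the paths computed.

Now the two saddle points side by side, beginning with the shared ground: the two paths are about the same in the share of its change in bond order that C1-C3 has made, the charge on C1, the charge on O4, the charge on C9 and the charge on C3, all at the transition state.

Inside each transition state, which bond has moved on further, the breaking O4-C9 or the forming C1-C3? At the boat transition state, C1-C3 is less advanced than O4-C9, and O4-C9 is further along than C1-C3 at the chair transition state.

And where does each saddle point sit along its path? Computed, the transition state is central in both paths.

Then the overall reaction, from ether to ketone. The reaction energy in electronic energy between the separate, relaxed molecules of the two sides at ωB97M-V/def2-TZVP//B3LYP-D3(BJ)/def2-SVP in the gas phase on the boat path, -22.1 kcal/mol, and that on the chair path, -22.1 kcal/mol, are about the same.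

One last line for these notes, from the level that produced the geometries: the barrier in electronic energy above the reactant at its lowest located minimum at B3LYP-D3(BJ)/def2-SVP in the gas phase on the boat path, 30.6 kcal/mol, is higher than that on the chair path, 27.5 kcal/mol.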